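In the reaction as drawn, `O=C[C:3]#[N+:8][S-:4].CC(C)C(=O)[CH:2]=[CH2:9]>>CC(C)C(=O)[C@@H:2]1[S:4][N:8]=[C:3](C=O)[CH2:9]1`, a formyl group sits on C3, and a ketone carbonyl carrying an isopropyl group sits on C2, while C9 is the methylene end of the alkene. The step drawn here, read from left to right, is a 1,3-dipolar cycloaddition of a nitrile sulfide to an alkene. In the nitrile sulfide `O=C[C:3]#[N+:8][S-:4]`, C3 is triply bonded to N8, N8 carries a formal positive charge, and S4, bonded to N8, carries a formal negative charge. The alkene `[CH2:9]=[CH:2]C(=O)C(C)C` is isopropyl vinyl ketone, with a double bond between C2 and C9. The product `CC(C)C(=O)[C@H:2]1[CH2:9][C:3](C=O)=[N:8][S:4]1` holds a five-membered ring of one sulfur, one nitrogen and three carbons, and it carries no formal charges. Two bonds are new on the product side: C3-C9 forms between the carbon bearing the formyl group and the methylene end, and S4-C2 forms between sulfur and the carbon bearing the ketone. No bond is gone outright. C3-N8, a triple bond in the reactant, is a double bond in the product, and C9-C2 drops to a single bond. In the product, C2 bears the ketone and one hydrogen and is drawn as a stereocentre of one defined configuration. One set of geometries, optimised at B3LYP-D3(BJ)/def2-SVP, serves both levels; all energies are electronic energies in the gas phase; each reaction energy is taken between the separate, relaxed molecules of the two sides. For this step the calculation gives a reaction energy of -54.9 kcal/mol at M06-2X/def2-TZVP and of -60.5 kcal/mol at ωB97M-V/def2-TZVP; that is a shift of -5.6 kcal/mol. Over 792 counted steps of this class, the shift has a median of -6.0 kcal/mol, eight of ten from -6.6 kcal/mol to -5.3 kcal/mol; this step is among those counted and lies inside that span. With a further step of this class in hand, its reaction energy at M06-2X/def2-TZVP less 6.0 kcal/mol stands for the one at ωB97M-V/def2-TZVP, usually to within 0.7 kcal/mol, as far as that span reaches from the median; such a margin covers the move from one level to the other and says nothing of the error left at the second. Applied to this step, the rule turns -54.9 kcal/mol into -60.9 kcal/mol (less 6.0 kcal/mol); the calculation at ωB97M-V/def2-TZVP has -60.5 kcal/mol, a gap of 0.4 kcal/mol, inside the margin.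

How often such an estimate holds was counted on some computed cases of the class; for further cases it may hold less often.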